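`c1ccc([C:3]#[N+:2][N-:10][C:6]2=[C:4]([CH3:8])CCC2)cc1`

A phenyl ring sits on C3 and a methyl group, C8, sits on C4 in the reaction as drawn: `c1ccc([C:3]#[N+:2][N-:10][C:6]2=[C:4]([CH3:8])CCC2)cc1>>c1ccc(/[CH:3]=[N:2]/[N:10]=[C:6]2/CCC[C:4]2=[CH2:8])cc1`. The step drawn here, read from left to right, is a [1,6] shift of hydrogen from a methyl group, cis to the dipole on the far carbon of the vinyl group, to the nitrile carbon of an N-vinyl nitrile imine, giving an azine. This shift is one of two rival steps of this nitrile imine, and this calculation does not show it to beat the other, ring closure to a 4H-pyrazole. The reactant `[CH3:8][C:4]1=[C:6]([N-:10][N+:2]#[C:3]c2ccccc2)CCC1` has a five-membered carbon ring holding the double bond C4-C6. C6 carries N10, C4 carries the methyl group, and the other three ring atoms are methylene carbons. N10 bears the formal negative charge and is joined to N2, which bears the formal positive charge and a triple bond to C3. C3 has no hydrogen in the reactant, and the phenyl ring is its one substituent beside N2. Traced along the bonds, the chain runs from C8 through C4, C6, N10 and N2 to C3, and the two ends of that chain are the carbons that exchange the hydrogen. H8 starts on C8. The H8-C8 bond breaks and the H8-C3 bond forms. C8-C4 rises to a double bond, C4-C6 drops to a single bond, and C6-N10 rises to a double bond. N2-C3 goes from triple to double. In the product `[CH2:8]=[C:4]1CCC/[C:6]1=[N:10]/[N:2]=[CH:3]/c1ccccc1` the formal charges are gone: C3 now bears the former H8 and the phenyl ring, C8 is a methylene end on the ring, and the two nitrogens link two carbon-nitrogen double bonds. Counted from the reactant at its lowest located minimum: electronic energies, gas phase, geometries from B3LYP-D3(BJ)/def2-SVP throughout. At B3LYP/def2-SVP this step's barrier is 28.0 kcal/mol, at B3LYP-D3(BJ)/def2-SVP 25.4 kcal/mol: a move by -2.6 kcal/mol. The median move among 99 steps of its class computed alike is -2.5 kcal/mol; between -3.3 kcal/mol and -0.9 kcal/mol fall eight of ten moves: this step lies inside that span. For a next step computed alike, put the B3LYP-D3(BJ)/def2-SVP barrier at the B3LYP/def2-SVP barrier plus the class's median, allowance 1.6 kcal/mol: eight of ten or more of the counted steps lay inside. Taken as it is, this step's barrier at B3LYP/def2-SVP misses the one at B3LYP-D3(BJ)/def2-SVP by 2.6 kcal/mol; once the median is added the distance is 0.1 kcal/mol (the sum: 25.5 kcal/mol): within the allowance. The 99 steps counted include this step.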